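`CCC(=O)[C:8]1=[CH:9][CH2:5][S:2][CH:7]=[CH:6]1`

One substituent on the ring: a propanoyl group on C8, its carbonyl carbon bonded directly to that ring carbon and also carrying an ethyl group. The reaction as drawn is `CCC(=O)[C:8]1=[CH:9][CH2:5][S:2][CH:7]=[CH:6]1>>CCC(=O)/[C:8]([CH:9]=[CH2:5])=[CH:6]/[CH:7]=[S:2]`. The step drawn here, read from left to right, is a six-electron ring opening of a 2H-thiopyran, in which the bond from sulfur to the saturated ring carbon breaks, to an open-chain thiocarbonyl compound with a cis middle double bond. The ring of the reactant has six atoms, with sulfur as its one heteroatom. S2 sits between C5, a methylene carbon, and C7, which carries one hydrogen. C5 is bonded to C9, C9 is double-bonded to C8, C8 is single-bonded to C6, and C6 is double-bonded to C7. Note that the acyl-bearing C8 is an inner carbon of the diene running from C9 to C7. Bond changes to keep straight: S2-C5 breaks. S2-C7 rises to a double bond, C5-C9 rises to a double bond, and C8-C6 rises to a double bond. C9-C8 drops to a single bond, and C6-C7 drops to a single bond. New in the product are a thioaldehyde group at C7, with S2 as its terminal atom, and a vinyl group on C8 ending in the methylene carbon C5. C8 now bears that vinyl group and the propanoyl group on its double bond to C6. Counted from the reactant at its lowest located minimum: electronic energies, gas phase, geometries from B3LYP-D3(BJ)/def2-SVP throughout. This step's barrier reads 32.4 kcal/mol at M06-2X/def2-TZVP and 33.4 kcal/mol at ωB97M-V/def2-TZVP, a move by +1.0 kcal/mol. For that change the class's median is +1.2 kcal/mol over 290 steps computed alike; eight of ten lie between +0.8 kcal/mol and +1.4 kcal/mol; this step lies inside that span. What carries over to a next step computed alike is the barrier at M06-2X/def2-TZVP plus the class's median, with an allowance of 0.4 kcal/mol, as an estimate of the barrier at ωB97M-V/def2-TZVP: for eight of ten or more of the counted steps the allowance was enough. By themselves this step's two barriers differ by 1.0 kcal/mol; with the median added the sum reads 33.6 kcal/mol and misses by 0.2 kcal/mol: within the allowance. This step is one of the 290 steps counted.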